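The groups on and next to the reacting atoms can be read straight from the reaction `COC(=O)[N-:1][N+:6](C)=[CH2:2].C/[CH:4]=[CH:8]\OC(F)(F)F>>COC(=O)[N:1]1[N:6](C)[CH2:2][C@H:4](C)[C@@H:8]1OC(F)(F)F`. On the left, N1 bears a formal negative charge and a methoxycarbonyl group, and it is bonded to N6. N6 bears a formal positive charge and a methyl group, and a double bond joins it to the methylene end C2. In the second molecule, C4 carries a methyl group and C8 carries the oxygen of a trifluoromethoxy group. On the right, two bonds have formed: C2-C4 is a new bond and N1-C8 is a new bond. C2-N6 drops to a single bond, and C4-C8 drops to a single bond. N1, N6, C2, C4 and C8 now make up a five-membered ring, and the formal charges are gone. The methoxycarbonyl group stays on N1, the methyl group on N6, and C4 and C8 are now stereocentres. The step drawn here, read from left to right, is a 1,3-dipolar cycloaddition of an azomethine imine to an alkene.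

The transition state of this step is exo. Its structure and the minima on both sides were optimised at B3LYP-D3(BJ)/def2-SVP. How high is the barrier of this saddle point, and how far does the number differ from level to level on the same structures? What reaction energy does each level give? Unless something else is named, an energy here is an electronic energy at B3LYP-D3(BJ)/def2-SVP in the gas phase and a barrier is counted from the separated molecules. For the step as drawn, the calculation arrives at a 2.6 kcal/mol barrier at B3LYP-D3(BJ)/def2-SVP in the gas phase, in electronic energy, above the separated molecules. The opening single point gives a 12.1 kcal/mol barrier at B3LYP/6-31G(d)//B3LYP-D3(BJ)/def2-SVP in the gas phase, in electronic energy, above the separated molecules. Next comes an 11.6 kcal/mol barrier at B3LYP/def2-SVP//B3LYP-D3(BJ)/def2-SVP in the gas phase, in electronic energy, above the separated molecules. The third single point yields a 4.9 kcal/mol barrier at ωB97X-D/def2-SVP//B3LYP-D3(BJ)/def2-SVP in the gas phase, in electronic energy, above the separated molecules.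

Now the overall step, from the separate molecules to the ring. The level of the geometry gives a reaction energy of -53.9 kcal/mol at B3LYP-D3(BJ)/def2-SVP in the gas phase, in electronic energy, between the separate, relaxed molecules of the two sides. The single points, taken in the same sequence, begin with a reaction energy of -44.5 kcal/mol at B3LYP/6-31G(d)//B3LYP-D3(BJ)/def2-SVP in the gas phase, in electronic energy, between the separate, relaxed molecules of the two sides. The second of them gives a reaction energy of -45.3 kcal/mol at B3LYP/def2-SVP//B3LYP-D3(BJ)/def2-SVP in the gas phase, in electronic energy, between the separate, relaxed molecules of the two sides. The third gives a reaction energy of -63.0 kcal/mol at ωB97X-D/def2-SVP//B3LYP-D3(BJ)/def2-SVP in the gas phase, in electronic energy, between the separate, relaxed molecules of the two sides.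

How far does each single-point barrier stand from the barrier at the level of the geometry? Taking the levels in the same sequence once again, set against B3LYP-D3(BJ)/def2-SVP, B3LYP/6-31G(d)//B3LYP-D3(BJ)/def2-SVP raises the barrier, counted from the separated molecules, by 9.5 kcal/mol; both barriers are in electronic energy in the gas phase. For the second single point, set against B3LYP-D3(BJ)/def2-SVP, B3LYP/def2-SVP//B3LYP-D3(BJ)/def2-SVP raises the barrier, counted from the separated molecules, by 9.0 kcal/mol; both barriers are in electronic energy in the gas phase. The third single point remains: set against B3LYP-D3(BJ)/def2-SVP, ωB97X-D/def2-SVP//B3LYP-D3(BJ)/def2-SVP raises the barrier, counted from the separated molecules, by 2.3 kcal/mol; both barriers are in electronic energy in the gas phase. Outside that comparison, ωB97M-V/def2-TZVP, which benchmarks usually find more accurate, gives this step a barrier of 8.6 kcal/mol and a reaction energy of -56.2 kcal/mol on the same geometries.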